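`CC(=O)/[CH:2]=[CH:9]/[CH2:1][SiH:5](C)C`

One group changes. C2 carries an acetyl group in `CC(=O)/C=C/C[SiH](C)C` and an isobutyl group in `CC(C)C/C=C/C[SiH](C)C`. Nothing else differs between the two reactants. I write the acetyl step out with its labels: `CC(=O)/[CH:2]=[CH:9]/[CH2:1][SiH:5](C)C>>CC(=O)[C@@H:2]([CH:9]=[CH2:1])[SiH:5](C)C`. Now I read it. Silicon starts on C1 and ends on C2, at the other end of a three-carbon unit. Si5-C2 forms. Si5-C1 breaks. C1-C9 rises to a double bond, and C9-C2 drops to a single bond. Silicon keeps its hydrogen and its two methyl groups throughout. C1 ends as a methylene end. C2 ends bonded to silicon, C9, the changed group and one hydrogen. The changed group sits directly on C2, an atom that gains a bond.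

I have three questions. What does the swap do to the barrier? What happens at the forming bond on that carbon, and at the breaking bond on C1? Where does the step end?

The barrier comes now. One convention stands before any energy: barriers are counted from the reactant at its lowest located minimum; unless something else is named they are given in electronic energy, in the gas phase, at ωB97M-V/def2-TZVP//B3LYP-D3(BJ)/def2-SVP. I set the two members side by side. Going from the isobutyl member to the acetyl member lowers the barrier in electronic energy above the reactant at its lowest located minimum at ωB97M-V/def2-TZVP//B3LYP-D3(BJ)/def2-SVP in the gas phase by 6.6 kcal/mol, from 48.9 kcal/mol to 42.3 kcal/mol. Beside that stands a second pair of barriers: the barrier in electronic energy above the reactant at its lowest located minimum at B3LYP-D3(BJ)/def2-SVP in the gas phase for the acetyl member, 42.9 kcal/mol, is lower than that for the isobutyl member, 51.3 kcal/mol.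

Now I open up the two transition states. I need one more convention: by bond order is meant the Wiberg bond order in the IAO basis, by charge the IAO charge, at B3LYP-D3(BJ)/def2-SVP. I begin with the bond on the changed carbon and set it against the bond to the carbon that silicon leaves. Which of them has come further? Si5-C1 is further along than Si5-C2 at the transition state of the isobutyl member. I ask the same for the other group: at the transition state of the acetyl member, Si5-C2 is less advanced than Si5-C1. How evenly do the two bonds move? The synchronicity at the transition state of the isobutyl member, 0.55, is larger than that at the transition state of the acetyl member, 0.45.

Next I place both members on the path. The transition state is central in both members, and the two members are about the same in the mean share of their change in bond order that the two forming and breaking bonds have made and the charge on Si5, all at the transition state.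

I look at the end point. The reaction energy in electronic energy between the separate, relaxed molecules of the two sides at ωB97M-V/def2-TZVP//B3LYP-D3(BJ)/def2-SVP in the gas phase for the acetyl member, 1.5 kcal/mol, is lower than that for the isobutyl member, 2.6 kcal/mol.

That leaves the two carbons between which silicon travels. I take the one with the changed group. The charge on C2 at the transition state of the acetyl member, -0.34 e, is more negative than that at the transition state of the isobutyl member, -0.27 e. At the carbon that silicon leaves, the charge on C1 at the transition state of the isobutyl member, -0.48 e, is more negative than that at the transition state of the acetyl member, -0.38 e.

Does the charge on C1 go along with the barrier here?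

In this pair the lower barrier in electronic energy above the reactant at its lowest located minimum at ωB97M-V/def2-TZVP//B3LYP-D3(BJ)/def2-SVP in the gas phase goes with the less negative charge on C1 at the transition state.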